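The forecaster pictured a migration as soon as it saw these structures. I start from the same drawing and read it atom by atom.

The reactant is `[C-:7]#[N+:9][CH2:5]COc1ccccc1`. The product is `[N:9]#[C:7][CH2:5]COc1ccccc1`. A phenyl ring carries an oxygen. That oxygen leads through one methylene group to a second one, C5. In the reactant C5 is bonded to N9, and N9 is triple-bonded to the terminal carbon C7. In the product C5 is bonded to C7, and C7 is triple-bonded to N9. So C5-C7 forms and C5-N9 breaks. One bond forms, one bond breaks, and the rest of the chain stays as drawn. Three atoms carry the whole story: C5, N9 and C7.

The step drawn here, read from left to right, is a rearrangement of an isocyanide to a nitrile.

I go through the forecaster's reasoning before I touch a number. The forecaster pictured C5 bridging N9 and C7 at the saddle point. It reasoned that the nitrile would be far more stable than the isocyanide. It expected a strongly exothermic step on that account. It reasoned that C5 would have to hold partial bonds to both ends at once. That bridge should cost energy despite the exothermic step. It judged that the oxygen would lower the barrier slightly and that the phenyl ring would be too remote to matter.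

Then the geometry. The forecaster expected C5 to stand roughly equidistant from C7 and N9. It reasoned that C5-C7 would be somewhat longer than C5-N9 because C7 would keep much of its carbenoid character. Both bonds should be well stretched from normal single-bond values.

One question is left, the place of the saddle point along the path. The forecaster argued that the strong exothermicity should put it before the midpoint in bond-order terms. It concluded that the transition state would be early.

Now the calculation. I want the saddle point itself in hand. The optimised structure has a single imaginary frequency of 453i cm-1.

I need energies next. Energies are given in electronic energy at M06-2X/def2-TZVP//B3LYP-D3(BJ)/def2-SVP in the gas phase, unless something else is named, and a barrier is counted from the minimum at the reactant end of the path. I take the two ends of the path and settle the overall balance. The step as a whole carries a -20.5 kcal/mol reaction energy in electronic energy between the minima at the two ends of the path at M06-2X/def2-TZVP//B3LYP-D3(BJ)/def2-SVP in the gas phase.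

Now the climb. The calculation gives a 38.8 kcal/mol barrier in electronic energy above the minimum at the reactant end of the path at M06-2X/def2-TZVP//B3LYP-D3(BJ)/def2-SVP in the gas phase. The blind forecast of 38.0 kcal/mol for the barrier in electronic energy above the minimum at the reactant end of the path at M06-2X/def2-TZVP//B3LYP-D3(BJ)/def2-SVP in the gas phase lies 0.8 kcal/mol under the calculated value and counts as a hit.

On to the geometry, and I take the bond to nitrogen. The computed path has C5-N9 at 1.42 Å at the reactant end of the path and then C5-N9 at 1.84 Å at the transition state. The forecast of 1.80 Å for C5-N9 is 0.04 Å shorter than the calculated value and counts as a hit.

Now the new bond. In the calculation I find C5-C7 at 1.46 Å at the product end of the path and C5-C7 at 1.79 Å at the transition state. The forecast of 1.85 Å for C5-C7 is 0.06 Å longer than the calculated value and counts as a hit.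

What does the imaginary mode do with these two bonds? C5-C7 makes up 43% of the stretching of the two forming and breaking bonds in the imaginary mode, and C5-N9 makes up 57% of the stretching of the two forming and breaking bonds in the imaginary mode.

I need bond orders now. Bond orders are Wiberg bond orders in the IAO basis and charges are IAO charges, at B3LYP-D3(BJ)/def2-SVP. The saddle point has a bond order of 0.55 for C5-C7 at the transition state and a bond order of 0.46 for C5-N9.

How far has each bond come? C5-C7 has covered 50% of the way to its product bond order, and C5-N9 has covered 56% of the way to its product bond order. On average the two forming and breaking bonds stand at 53% of their change in bond order.

What about the charges on the three atoms? At C5 the path has a charge of -0.15 e on C5 at the reactant end of the path and then a charge of -0.14 e on C5 at the transition state. For N9 it has a charge of -0.12 e on N9 at the reactant end of the path and then a charge of -0.20 e on N9 at the transition state. For C7 it has a charge of -0.09 e on C7 at the reactant end of the path and then a charge of -0.08 e on C7 at the transition state.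

I check how the two bond changes are coupled. The computed value is a synchronicity of 0.95 at the transition state. Along the path the bonds change in one stage.

Where does that leave the saddle point on the path? The blind forecast that the transition state would be early does not hold: the transition state is central.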